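`CC(=O)O[C@@H]1C[C@@:8]2(C)[N:6]=[CH:5][C@@H:4]1[N:9]=[N:7]2`

Let's start with what stays the same in both reactions. Each has a bridged ring in which C8 carries a methyl group, N6 is double-bonded to C5, and a bridge of two doubly bonded nitrogens, N7 and N9, joins C8 to C4. Here is the acetoxy member, drawn as a reaction: `CC(=O)O[C@@H]1C[C@@:8]2(C)[N:6]=[CH:5][C@@H:4]1[N:9]=[N:7]2>>CC(=O)O[C@@H]1C[C:8](C)=[N:6][CH:5]=[CH:4]1.[N:9]#[N:7]`. And here is the reactant of the methyl member: `C[C@H]1C[C@:8]2(C)[N:6]=[CH:5][C@H:4]1[N:9]=[N:7]2`.

What do you see happening? The bridge leaves as `[N:9]#[N:7]`, and C8-N7 and N9-C4 break in the same step.

So what has been changed? One group only. The ring carbon bonded to C4 bears an acetoxy group in one member and a methyl group in the other. That carbon neither gains nor loses a bond. It stands next to C4, which loses one, and a methylene carbon separates it from C8.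

This leaves you with three questions. What does the swap do to the barrier? Does N9-C4, the breaking bond nearest the group, look different at the transition state? Does the step end at a different energy?

Let's take the barrier. The level is ωB97M-V/def2-TZVP//B3LYP-D3(BJ)/def2-SVP in the gas phase and the energies are given in electronic energy, unless something else is named; a barrier is counted from the reactant at its lowest located minimum. In the calculation, going from the methyl member to the acetoxy member lowers the barrier in electronic energy above the reactant at its lowest located minimum at ωB97M-V/def2-TZVP//B3LYP-D3(BJ)/def2-SVP in the gas phase by 1.4 kcal/mol, from 11.2 kcal/mol to 9.8 kcal/mol.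

Now to the transition states. By bond order is meant the Wiberg bond order in the IAO basis, at B3LYP-D3(BJ)/def2-SVP. How long are the two breaking bonds in the acetoxy member? C8-N7 at the transition state of the acetoxy member, 1.80 Å, and N9-C4, 1.83 Å, are about the same. Which of them has come further there? N9-C4 and C8-N7 are about equally far along at the transition state of the acetoxy member.

What about the methyl member? C8-N7 at the transition state of the methyl member, 1.82 Å, and N9-C4, 1.83 Å, are about the same. And how do its two bonds compare in progress? At the transition state of the methyl member, C8-N7 and N9-C4 are about equally far along.

Where on the path do these saddle points stand? The transition state is early in both members. Setting the two structures beside each other, the two members are about the same in the C8-N7 distance, the N9-C4 distance, the mean share of their change in bond order that the two breaking bonds have made and the synchronicity, all at the transition state.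

Where does the step end, once the nitrogen molecule has separated from the ring? The reaction energy in electronic energy between the separate, relaxed molecules of the two sides at ωB97M-V/def2-TZVP//B3LYP-D3(BJ)/def2-SVP in the gas phase for the acetoxy member, -36.1 kcal/mol, is lower than that for the methyl member, -34.8 kcal/mol.

Finally, what do you see for the barrier at the level used for the geometries? The barrier in electronic energy above the reactant at its lowest located minimum at B3LYP-D3(BJ)/def2-SVP in the gas phase for the acetoxy member, 6.3 kcal/mol, is lower than that for the methyl member, 7.5 kcal/mol.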